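`O=[C:8]=[CH:3]Cl.CC(C)[CH:1]=[O:9]>>CC(C)[C@@H:1]1[C@@H:3](Cl)[C:8](=O)[O:9]1`

`O=[C:8]=[CH:3]Cl.C1CC1[CH:1]=[O:9]>>O=[C:8]1[C@@H:3](Cl)[C@H:1](C2CC2)[O:9]1`

Taken from left to right as drawn, the one reaction is a [2+2] cycloaddition of a ketene with a carbonyl compound to a beta-lactone and so is the other.

The isopropyl member and the cyclopropyl member have the same ketene on the left-hand side, with chlorine on C3 and with C8 doubly bonded both to C3 and to oxygen. Each member pairs this ketene with an aldehyde whose carbonyl group consists of C1 and O9. The right-hand side of each is a single molecule with a four-membered ring. In both members, two bonds are new: C3-C1 and C8-O9. C3-C8 drops to a single bond, and C1-O9 drops to a single bond. The one group changed is the group on C1: isopropyl in the isopropyl member, cyclopropyl in the cyclopropyl member. On the left-hand side it stands on the carbonyl carbon of the aldehyde. On the right-hand side it stands on the ring atom C1, bonded to C3 and O9. On both sides, then, the group stands on an atom whose bonds change.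

Only the kind of energy changes; level and medium stay B3LYP-D3(BJ)/def2-SVP and the gas phase; two reaction energies within 1.0 kcal/mol of each other are too close to call; otherwise the more negative one is named as the lower; the structures of reactants and products were optimised once, at B3LYP-D3(BJ)/def2-SVP, and their harmonic frequencies come from that level too; one definition serves both members: right-hand side less left-hand side, taken between the separate, relaxed molecules of the two sides; in the free energies the temperature is 298.15 K and each molecule is an ideal gas at 1 atm; both reactions join two molecules into one; the entropy lost with the free motion of two molecules enters only the free energy, with a plus sign. The reaction energies in electronic energy are -38.1 kcal/mol (the isopropyl member) and -34.7 kcal/mol (the cyclopropyl member): the isopropyl member is lower in reaction energy by 3.4 kcal/mol. In free energy the reaction energy of the isopropyl member is -20.0 kcal/mol and that of the cyclopropyl member -17.1 kcal/mol; the difference comes to 2.9 kcal/mol, and the lower value belongs to the isopropyl member. Subtracting the isopropyl member's reaction energy from the cyclopropyl member's gives the energy of a formal exchange: the cyclopropyl member's reaction forwards, the isopropyl member's backwards. The shifts from electronic energy to free energy are +18.1 kcal/mol (the isopropyl member) and +17.6 kcal/mol (the cyclopropyl member): the difference goes from +3.4 kcal/mol to +2.9 kcal/mol, a change of 0.5 kcal/mol. From 357 reactions of this class 461 pairs were formed and counted: one reaction energy shifts by 18.1 kcal/mol and a pair's difference by 0.3 kcal/mol (median sizes); in eight pairs out of ten the difference changes by 0.7 kcal/mol at most; 393 pairs can be ranked in electronic energy, and in free energy the ranking is unchanged in 378, reversed in none and lost, as too close, in 15; that count includes this pair. If a further pair from the class is to be judged, the difference in electronic energy serves as the estimate in free energy, to within 0.7 kcal/mol eight times out of ten; of the 393 ranked pairs the ranking survives in 378; the 0.3 kcal/mol of a difference compares with 18.1 kcal/mol for a reaction energy on its own: at least double; agreement between the two settings is counted; the accuracy of the harmonic treatment is a separate matter. This pair's own difference changes by 0.5 kcal/mol between the two settings, within the rule's 0.7 kcal/mol; the ranking is the same both times: the isopropyl member lies lower in electronic energy and in free energy.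

How often such an estimate holds was counted on some computed cases of the class; for further cases it may hold less often.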